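Question: which bonds does this step make and lose, and what comes of its energetics in the calculation?

Answer: in `C[N-:3][N+:8]#[C:4]C(F)(F)F.Brc1ccc(C[C:5]#[CH:6])cc1>>C[n:3]1[n:8][c:4](C(F)(F)F)[c:5](Cc2ccc(Br)cc2)[cH:6]1`, a trifluoromethyl group sits on C4, a methyl group on N3, a hydrogen on C6 and a bromobenzyl group on C5. As drawn, from left to right, this step is a 1,3-dipolar cycloaddition of a nitrile imine to an alkyne.

The left-hand molecule, `C[N-:3][N+:8]#[C:4]C(F)(F)F`, has a triple bond C4-N8 and two formal charges, positive on N8 and negative on N3. The right-hand molecule, `[CH:6]#[C:5]Cc1ccc(Br)cc1`, is a terminal alkyne with its triple bond C5-C6; a methylene links C5 to a benzene ring that carries bromine para to that methylene. The product side holds one molecule, `Cn1cc(Cc2ccc(Br)cc2)c(C(F)(F)F)n1`, a pyrazole: a ring of five atoms, uncharged as drawn.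

Two bonds are new on the product side. C4-C5 forms, joining the carbon that bears the trifluoromethyl group to the carbon that bears the bromobenzyl group. N3-C6 forms, joining the methylated nitrogen to the alkyne carbon that bears the hydrogen. No pair of atoms comes apart in the drawing. C4-N8 and C5-C6 are triple bonds on the left and ring bonds on the right, and the formal charges on N3 and N8 are gone. The trifluoromethyl and bromobenzyl groups stand on neighbouring ring carbons in the product.

Each reaction energy is the difference between the separate, relaxed molecules of the two sides: what the product side has, less what the reactant side has; the level is B3LYP-D3(BJ)/def2-SVP in the gas phase, for geometries and harmonic frequencies too; the class is one in which two molecules become one. This step's reaction energy: -118.1 kcal/mol in electronic energy, -112.3 kcal/mol with zero-point energy; the correction is +5.8 kcal/mol. The correction is a change in zero-point energy, the energy that every vibration keeps even at absolute zero: one molecule made from two has more vibrations than the two had together. Leaving the class aside and counting all 22,029 computed steps in which two molecules become one, none larger than 28 non-hydrogen atoms, around a median of +4.5 kcal/mol, four in five of the corrections lie from +3.4 kcal/mol to +5.6 kcal/mol; where no class is known, add 4.5 kcal/mol to the electronic reaction energy and keep a margin of 1.1 kcal/mol. That margin comes from the classes counted, most of them cycloadditions, and holds less often outside them. Counting this class alone, 384 steps give a median correction of +5.8 kcal/mol, four in five between +5.3 kcal/mol and +7.0 kcal/mol; this step lies inside that range. On a further step of the class the estimate of the reaction energy with zero-point energy is its electronic reaction energy plus 5.8 kcal/mol, give or take 1.2 kcal/mol, that range's farthest reach from its median; the two margins come from how far the corrections scatter; the error of the level itself is in neither. Here the rule by the count of molecules yields -113.6 kcal/mol and the calculation -112.3 kcal/mol: a gap of 1.3 kcal/mol, outside that rule's margin of 1.1 kcal/mol. The class's rule on this step: -118.1 kcal/mol plus 5.8 kcal/mol gives -112.3 kcal/mol, which is the computed value to the tenth; the nearer estimate is the class's.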